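What can somebody see who holds only the drawing `[cH:9]1[cH:1][n:7][n:8][cH:11][n:10]1.CC[C:4](C)=[CH2:3]>>CC[C@@:4]1(C)[C@H:11]2[N:8]=[N:7][C@H:1]([CH:9]=[N:10]2)[CH2:3]1`? The forecaster reasoned that the two alkyl groups on C4 would push electron density toward C3.

The step drawn here, read from left to right, is a Diels-Alder reaction of an azine with an alkene. Partner A is `[cH:9]1[cH:1][n:7][n:8][cH:11][n:10]1`, which bears C1, N7, N8, C9, N10 and C11, and partner B is `[CH2:3]=[C:4](C)CC`, which bears C3 and C4. Partner A is a six-membered ring with three nitrogens. In that ring C11 stands between N8 and N10, while C1 stands between N7 and C9. C4 carries the methyl and ethyl groups, and C3 is the methylene end. The drawing joins C1 to C3 and C11 to C4, so two new carbon-carbon bonds form and the ring becomes bridged.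

The forecaster reasoned that C11 would be the stronger electrophile with its two nitrogen neighbours and C1 the weaker one. It judged the pairing of C3 with C1 and of C4 with C11 to be a mismatch. It argued that C4 with its two alkyl groups would be slow to close on C11. C11-C4 should then be the longer of the two forming bonds, and C1-C3 should be the shorter. The forecaster reasoned that an alkene with alkyl groups alone would face a barrier above that of activated partners, and that the mismatch would add to it. It concluded that the transition state would be central, with both bonds partly formed.

What has to be known before any of this can be tested? Is there a single saddle point to measure at all? The path has a single stage, and the structure carries a single imaginary frequency of 475i cm-1.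

How long are the two forming bonds in that structure? The calculation has C1-C3 at 2.08 Å at the transition state. The forecast of 2.18 Å for C1-C3 was 0.10 Å too long, which counts as a hit. The other forming bond comes to C11-C4 at 2.21 Å. The forecast of 2.45 Å for C11-C4 was 0.24 Å too long.

A length is one measure, and bond order is a second one. Here the bond orders are of Wiberg's kind, in the IAO basis and the charges are IAO charges, at B3LYP-D3(BJ)/def2-SVP. Inside partner A, one side of the ring shows N7-N8 with a bond order of 1.63 at the transition state, C1-N7 with a bond order of 1.22 and N8-C11 with a bond order of 1.23. The remaining ring bonds show C9-N10 with a bond order of 1.62, C9-C1 with a bond order of 1.19 and C11-N10 with a bond order of 1.25. Partner B contributes C3-C4 with a bond order of 1.43. The new bonds appear as C1-C3 with a bond order of 0.45 and C11-C4 with a bond order of 0.35. How far have those two come? C1-C3 has made 47% of its change in bond order, and C11-C4 has made 38% of its change in bond order. On average the two forming bonds stand at 43% of their change in bond order, and the pair has a synchronicity of 0.90 at the transition state. The blind forecast that the transition state would be central holds: the saddle point is central.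

Which way does charge move between the partners? Partner A has taken up 0.14 e of charge at the transition state, and partner B has given up 0.14 e of charge at the transition state. The frontier orbitals stand beside that: the gap from the HOMO of partner A to the LUMO of partner B at B3LYP-D3(BJ)/def2-SVP, 7.1 eV, is larger than the gap from the HOMO of partner B to the LUMO of partner A at B3LYP-D3(BJ)/def2-SVP, 4.4 eV.

What remains is the price of the whole event, and energies need a convention. Accordingly, barriers are counted from the complex of the two partners; unless something else is named they are given in electronic energy, in the gas phase, at ωB97M-V/def2-TZVP//B3LYP-D3(BJ)/def2-SVP. What does it take to bend each partner into shape? Partner A carries an electronic distortion energy of partner A of 24.4 kcal/mol at B3LYP-D3(BJ)/def2-SVP in the gas phase. Partner B carries an electronic distortion energy of partner B of 14.4 kcal/mol at B3LYP-D3(BJ)/def2-SVP in the gas phase. Against these stands an electronic interaction energy of -22.0 kcal/mol between the two distorted partners at the transition state at B3LYP-D3(BJ)/def2-SVP in the gas phase.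

And where does the path end? Its two ends are separated by a -12.9 kcal/mol reaction energy in electronic energy between the minima at the two ends of the path at ωB97M-V/def2-TZVP//B3LYP-D3(BJ)/def2-SVP in the gas phase.

How high is the climb itself? The calculation gives a barrier in electronic energy above the complex of the two partners at ωB97M-V/def2-TZVP//B3LYP-D3(BJ)/def2-SVP in the gas phase that comes to 25.3 kcal/mol. The blind forecast of 27.0 kcal/mol for the barrier in electronic energy above the complex of the two partners at ωB97M-V/def2-TZVP//B3LYP-D3(BJ)/def2-SVP in the gas phase was 1.7 kcal/mol too high, which counts as a hit.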